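For the step `C[C:6]1=[C:9](c2ccc(F)cc2)[CH2:3][O:2][S@:1](=O)[CH2:7]1>>C[C:6]([C:9](c1ccc(F)cc1)=[CH2:3])=[CH2:7].O=[S:1]=[O:2]`, how long are the two breaking bonds at the transition state, where does that transition state lie on the path, and how high is the barrier?

On seeing the structures, the forecaster pictured the ring splitting across, with the sulfur-oxygen unit leaving as sulfur dioxide and the four ring carbons remaining as a conjugated diene. As drawn, from left to right, this step is a retro-hetero-Diels-Alder loss of sulfur dioxide from a sultine to a diene.

The ring as drawn holds six atoms: S1, O2, C3, C9, C6 and C7. Its carbon-carbon double bond lies between C6 and C9, with the methyl group on C6 and the fluorophenyl group on C9, and S1 bears a second oxygen outside the ring. C7-S1 and C3-O2 break in this step. C7-C6 and C9-C3 each rise to a double bond, C6-C9 drops to a single bond, and O2-S1 rises to a double bond. C7 and C3 thus become the two ends of the diene, with C6 and C9 as its inner carbons.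

The forecaster reasoned that both bonds would break at once. It expected the carbon-sulfur bond to be long and weak from the start. It reasoned that this bond should stretch further at the transition state than the carbon-oxygen bond. The forecaster argued that the release of a small stable molecule and the gain of conjugation should make the step strongly downhill in free energy. Such a drive should bring the transition state before the midpoint in bond lengths, while the need to break two bonds would keep it from being very early; the forecaster concluded that it would be central. The forecaster judged that a ring of this type should lose sulfur dioxide under mild heating, and that this should fix the height of the barrier.

The geometry comes next, beginning at the sulfur end of the ring. There the optimised structures have C7-S1 at 1.90 Å at the reactant end of the path and C7-S1 at 2.32 Å at the transition state. The forecast of 2.45 Å for C7-S1 came out 0.13 Å too long, which counts as a hit.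

At the oxygen end the path runs from C3-O2 at 1.44 Å at the reactant end of the path to C3-O2 at 1.96 Å at the transition state. The forecast of 2.10 Å for C3-O2 came out 0.14 Å too long, which counts as a hit. C7-S1 remains the longer bond, but C3-O2 has lengthened more, so in that sense the guess that C7-S1 would stretch further did not hold.

The state of the bonding at the saddle point is the next matter. Charges are IAO charges and bond orders are Wiberg bond orders in the IAO basis, at B3LYP-D3(BJ)/def2-SVP. Across the carbon frame the calculation has a C7-C6 bond order of 1.39 at the transition state, a C9-C3 bond order of 1.38 and a C6-C9 bond order of 1.36. In the departing unit there stands an O2-S1 bond order of 1.11.

The charges on that unit come next. The ring oxygen appears as O2 with a charge of -0.56 e at the reactant end of the path, then O2 with a charge of -0.68 e at the transition state. The sulfur atom appears as S1 with a charge of 1.24 e at the reactant end of the path, then S1 with a charge of 1.24 e at the transition state. The two carbon ends of the diene read in the same way, one as C7 with a charge of -0.41 e at the reactant end of the path, then C7 with a charge of -0.35 e at the transition state, and the other as C3 with a charge of -0.06 e at the reactant end of the path, then C3 with a charge of -0.12 e at the transition state.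

Now the two breaking bonds themselves. The bond order of C7-S1 at the transition state, 0.41, and that of C3-O2, 0.41, are about the same. C7-S1 has made 53% of its change in bond order at the transition state, and C3-O2 has made 56% of its change in bond order. On average the two breaking bonds stand at 55% of their change in bond order. Along the path C3-O2 and C7-S1 change together, with a synchronicity of 0.96 at the transition state. Along the path the bonds change in one stage. The blind forecast that the transition state would be central holds: the saddle point is central.

The last part of the answer concerns the energies. Unless something else is named, an energy here is a free energy (harmonic, 1 atm) at PBE0-D3(BJ)/def2-TZVP on geometries from B3LYP-D3(BJ)/def2-SVP in the gas phase, and a barrier is counted from the reactant at its lowest located minimum. The path computed for this step runs through the exo saddle point, though the endo one is lower in energy. For the whole step the calculation finds a reaction energy in free energy (harmonic, 1 atm) between the separate, relaxed molecules of the two sides at PBE0-D3(BJ)/def2-TZVP//B3LYP-D3(BJ)/def2-SVP in the gas phase that comes to -0.3 kcal/mol. The climb to the saddle point comes out as a 21.8 kcal/mol barrier in free energy (harmonic, 1 atm) above the reactant at its lowest located minimum at PBE0-D3(BJ)/def2-TZVP//B3LYP-D3(BJ)/def2-SVP in the gas phase. The blind forecast of 23.0 kcal/mol for the barrier in free energy (harmonic, 1 atm) above the reactant at its lowest located minimum at PBE0-D3(BJ)/def2-TZVP//B3LYP-D3(BJ)/def2-SVP in the gas phase came out 1.2 kcal/mol too high, which counts as a hit. For steps of this kind the more reliable ωB97M-V/def2-TZVP puts the reaction energy about 5 kcal/mol lower than PBE0-D3(BJ)/def2-TZVP does, which would make it about -5 kcal/mol in free energy for this step.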